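In `O=[N+]([O-])c1cccc([C@@H:1]2[CH:9]=[C:6](C(F)(F)F)[O:4]2)c1>>O=[N+]([O-])c1cccc(/[CH:1]=[CH:9]/[C:6](C(F)(F)F)=[O:4])c1`, the bond that has to be broken is O4-C1, and no bond has to be made between two atoms that are not yet joined. The reactant is a four-membered ring of three carbons and one oxygen, with one carbon-carbon double bond in the ring. C1 is its saturated carbon, a stereocentre: besides its ring bonds to O4 and C9 it carries one hydrogen and a nitrophenyl group, whose nitro group stands meta to the point of attachment. C9 carries one hydrogen and stands between C1 and C6. C6 is the other end of the ring double bond; it is bonded to O4 and carries the trifluoromethyl group. In the open chain that results, O4-C6 rises to a double bond, and O4 is now a ketone oxygen on C6. C6-C9 drops to a single bond. C9-C1 rises to a double bond, drawn in the (E) form, and C1 is no longer a stereocentre.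

Of this reaction's class 54 reactions are computed by us and summarised on a card (the numbers of one class's reactions, counted together); each is, as drawn, a four-electron ring opening of a 2H-oxete; all of them start from a 2H-oxete with a group at position 2, the saturated carbon, a 3-methyl or 4-methyl-2H-oxete with a group at position 2, a 2-methyl-2H-oxete with a group at position 3 or 4, or a 2H-oxete with a trifluoromethyl group at position 4 and a group at position 2; where a reaction has more than one path, the card counts the one that forms the new stereogenic double bond in the (E) form. The setting: electronic energy, ωB97M-V/def2-TZVP//B3LYP-D3(BJ)/def2-SVP, the gas phase; a barrier is measured from the minimum at the reactant end of the path. With 21.2 kcal/mol as their median, eight of ten of the card's barriers fall between 15.2 kcal/mol and 27.5 kcal/mol. The card's test on itself: each member is left out in turn and given the median of the others; the mean absolute error is 3.9 kcal/mol, and 31% of the estimates lie within two kcal/mol. For this reaction, left out of the count, the card says 21.3 kcal/mol. This reaction's barrier from the calculation itself is 20.9 kcal/mol. Held against the range that eight in ten of the card's barriers fill, this barrier lies inside it. The estimate stands 0.4 kcal/mol too high, which is smaller than the 3.9 kcal/mol that the card errs by on the mean. At the saddle point, O4-C1 measures 1.96 Å to 2.01 Å in eight of ten of the card's reactions, 1.98 Å by the card's estimate and 1.99 Å in the calculation.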